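Notes to self, starting at the reactant end of the path. Two separate molecules stand there: the diazo compound `COC(=O)C(C)=[N+]=[N-]` and the imine `C/N=C/CC(F)F`. The step as drawn, with labels on the reacting atoms: `COC(=O)[C:1](C)=[N+:8]=[N-:9].C/[N:3]=[CH:5]/CC(F)F>>COC(=O)[C@:1]1(C)[N:8]=[N:9][N:3](C)[C@@H:5]1CC(F)F`.

The step drawn here, read from left to right, is a 1,3-dipolar cycloaddition of a diazo compound to an imine.

Reading the labels off the diazo compound: C1 carries a methyl group and the methyl ester group, and it is double-bonded to N8. N8 is in turn joined to N9, which ends the chain. N8 has a formal positive charge and N9 a formal negative charge. In the imine, N3 carries a methyl group and is double-bonded to C5, and C5 carries one hydrogen and the difluoroethyl chain.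

Now the drawn product. It holds a five-membered ring made of C1, N8, N9, N3 and C5, and the ester group, both methyl groups and the difluoroethyl chain all stay on the ring atoms that carried them. Two bonds form, C1-C5 and N9-N3. C1-N8 drops to a single bond, and C5-N3 drops to a single bond as well. C1 and C5 are both stereocentres in the drawn product.

Conventions for everything below. Unless something else is named, an energy here is an electronic energy at B3LYP-D3(BJ)/def2-SVP in the gas phase and a barrier is counted from the complex of the two partners. Also, the bond orders are of Wiberg's kind, in the IAO basis.

Look at the atom pairs C1 with C5 and N9 with N3, the two pairs that end up bonded. 1% into the stretch of the path in which the bonds change, the electronic energy at B3LYP-D3(BJ)/def2-SVP in the gas phase stands at 11.9 kcal/mol above the complex of the two partners; C1-C5 is 2.57 Å long (bond order 0.07), N9-N3 is 2.53 Å long (0.04).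

Where does the transition state lie? 44% of the stretch of the path in which the bonds change lies before the transition state.

And how does it stand by bond order? At the transition state the two forming bonds stand, on average, at 41% of their change in bond order; under 40% counts as early and over 60% as late, so it is central; the per cent of the stretch measures something else, the place on the way.

How high is the barrier? The calculation gives a barrier of 25.8 kcal/mol above the complex of the two partners, in electronic energy at B3LYP-D3(BJ)/def2-SVP in the gas phase. Next to it stands a barrier of 26.0 kcal/mol above the complex of the two partners, in electronic energy at ωB97M-V/def2-TZVP//B3LYP-D3(BJ)/def2-SVP in the gas phase.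

At the transition state the reacting atoms form a ring of five atoms, and the shape there is s-trans: the non-reacting carbonyl group on C1 has its oxygen on the side of its bond to C1 away from the double bond C1-N8. The path runs in one stage.

Back to the same two pairs of atoms, C1 with C5 and N9 with N3. 50% into the stretch of the path in which the bonds change, the electronic energy at B3LYP-D3(BJ)/def2-SVP in the gas phase stands at 25.1 kcal/mol above the complex of the two partners; C1-C5 is 2.01 Å long (bond order 0.56), N9-N3 is 2.00 Å long (0.47). At 50% of that stretch the path is not yet at its end: the energy there lies 35.1 kcal/mol above the minimum at the product end of the path. The step comes out with a -10.0 kcal/mol reaction energy between the minima at the two ends of the path, in electronic energy at B3LYP-D3(BJ)/def2-SVP in the gas phase.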